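`Fc1ccc([C:4]#[N+:6][CH2-:2])cc1.C=[C:5]=[CH2:3]>>C=[C:5]1[C:4](c2ccc(F)cc2)=[N:6][CH2:2][CH2:3]1`

`C[C:4]#[N+:6][CH2-:2].C=[C:5]=[CH2:3]>>C=[C:5]1[C:4](C)=[N:6][CH2:2][CH2:3]1`

Each of the two reactions drawn here, read from left to right, is a 1,3-dipolar cycloaddition of a nitrile ylide to an alkene.

The one change between the two drawings is the group on C4: the 4-fluorophenyl member carries a benzene ring with fluorine at the para position, and the methyl member carries a methyl group. In both members one partner is a nitrile ylide: C4 is triply bonded to N6, which has the formal plus charge, and N6 is joined to the methylene carbon C2, which has the formal minus charge. The other partner is allene in both, three carbons in a row joined by two double bonds, with C5 in the centre and C3 at one end. The bond changes are the same for both members. C4-C5 forms, and C2-C3 forms. No bond breaks outright. C5-C3 drops to a single bond, while the other double bond of the allene stays on C5. The carbon-nitrogen triple bond is drawn as a double bond in the product. The changed group sits directly on a reacting atom, as C4 gains a bond and keeps its group. Each product is a five-membered ring with one nitrogen in it, holding an imine and, beside the imine carbon, a ring carbon with an exocyclic methylene.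

The geometries come from B3LYP-D3(BJ)/def2-SVP for both levels; for either member a barrier is the height above the separated molecules; two barriers that lie 1.0 kcal/mol or less apart count as too close to call; the barriers are given in electronic energy, in the gas phase.

The 4-fluorophenyl member's barrier stands at 12.1 kcal/mol and the methyl member's at 10.7 kcal/mol at B3LYP/def2-SVP: the methyl member has the lower barrier, by 1.4 kcal/mol.

At B3LYP-D3(BJ)/def2-SVP the calculation gives 5.8 kcal/mol for the 4-fluorophenyl member and 5.3 kcal/mol for the methyl member; with 0.5 kcal/mol between the two, the barriers are too close to call.

The 4-fluorophenyl member's barrier moves by -6.3 kcal/mol from B3LYP/def2-SVP to B3LYP-D3(BJ)/def2-SVP, the methyl member's by -5.4 kcal/mol; with its sign, as the methyl member's barrier less the 4-fluorophenyl member's, the gap reads -1.4 kcal/mol and then -0.5 kcal/mol: a move of 0.9 kcal/mol.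

Taking the counted pairs of the class together, 84 pairs of 96 reactions, the sizes of the moves have these medians: 6.9 kcal/mol for a barrier, 0.5 kcal/mol for a gap; for eight of ten gaps the move is 1.0 kcal/mol or less; of the 57 pairs with a called gap at B3LYP/def2-SVP the order is the same at B3LYP-D3(BJ)/def2-SVP for 50, the other way round for none and too close to call for 7; the class's count takes in this pair too.

When a further pair of the class is taken up, the gap at B3LYP-D3(BJ)/def2-SVP is usually found within 1.0 kcal/mol of the gap at B3LYP/def2-SVP; against a gap's 0.5 kcal/mol, a barrier's own median move is 6.9 kcal/mol: twice as much or more; none of these numbers says how accurate either level is.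

With 0.9 kcal/mol, the move of this pair's gap lies within the allowance of 1.0 kcal/mol; the methyl member has the lower barrier at B3LYP/def2-SVP; at B3LYP-D3(BJ)/def2-SVP the two are too close to call.

How often such an estimate holds was counted on some computed cases of the class; for further cases it may hold less often.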